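Which bonds have to be made and broken in `CCC[N:5]1[CH2:2][CH2:4][C:7]1=O>>CCC[N:5]=[C:7]=O.[CH2:2]=[CH2:4]`? C4-C7 breaks and C2-N5 breaks. C4-C2 rises to a double bond and N5-C7 rises to a double bond. No pair of atoms that starts unbonded ends up bonded, so the whole change lies in bonds that already exist.

Where do these bonds sit in the reactant? `CCC[N:5]1[CH2:2][CH2:4][C:7]1=O` holds a ring of four atoms: a nitrogen, two methylene carbons and a carbonyl carbon. Going round it, N5 is bonded to C2, C2 to C4, C4 to C7, and C7 to N5. C7 bears the carbonyl oxygen, and N5 bears the propyl group.

How do the two breaking bonds lie to each other? C4-C7 and C2-N5 share no atom, so they are opposite edges of the ring, and the other two edges are C4-C2 and N5-C7. Cutting along the breaking pair splits one molecule into two fragments, each holding one of the remaining edges.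

What are the two fragments? C2 and C4 leave as `C=C`, each keeping its two hydrogens. N5 and C7 end in `CCC[N:5]=[C:7]=O`, with the propyl group still on N5 and the oxygen still on C7. C7 thus carries two double bonds, one to N5 and one to oxygen, and N5 carries its double bond to C7 and a single bond to the propyl group.

What stays untouched? No hydrogen moves, no atom is lost, and each structure as drawn carries no formal charge. The bonds of the propyl chain stand as drawn on both sides.

How high is the saddle point that separates the ring from the two fragments?

Each number in a solvent rests on single points at the gas-phase geometries, in electronic energy at B3LYP-D3(BJ)/def2-SVP, and is set against the gas phase; the barrier is counted from the minimum at the reactant end of the path; up to 0.5 kcal/mol counts as about the same. For the cleavage of this ring the calculation gives a barrier of 58.6 kcal/mol in the gas phase.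

In acetonitrile the conductor-like model raises the barrier by 1.5 kcal/mol and SMD raises it by 1.8 kcal/mol. In toluene the conductor-like model raises the barrier by 0.8 kcal/mol and SMD raises it by 1.6 kcal/mol. Acetonitrile leaves the barrier 0.7 kcal/mol above where toluene leaves it, both in the conductor-like model.

Charges are IAO charges. The labelled atoms are the ring atoms of the reactant as drawn, N5, C2, C4 and C7: at them C4-C7 and C2-N5 break, C4-C2 rises to a double bond and N5-C7 rises to a double bond. The labelled atoms bear 0.29 e more charge, whatever its sign, at the transition state than at the reactant end of the path. Of every 100 steps computed alike whose labelled atoms bear over 0.10 e more charge, signs aside, at the transition state, acetonitrile in the conductor-like model lowers the barrier in 71, leaves it about the same in 20 and raises it in 9: this step is one of the 9 with the higher barrier; in SMD acetonitrile raises this step's barrier.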